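`C[c:4]1[cH:2][cH:9]c(=O)o[cH:1]1.CC(=O)[C:7]#[CH:5]`

Start with what sits where on the two partners. In the pyrone ring, C1 carries a hydrogen and stands next to the ring oxygen, and its neighbour C4 carries the methyl group. C9 also carries a hydrogen, and it stands next to the ring carbonyl carbon, with C2 between C9 and C4. On the alkyne, C7 carries the acetyl group and C5 carries only a hydrogen.

Drawn out, the step is `C[c:4]1[cH:2][cH:9]c(=O)o[cH:1]1.CC(=O)[C:7]#[CH:5]>>CC(=O)[C:7]1=[CH:5][C@H:9]2C(=O)O[C@@H:1]1[C:4](C)=[CH:2]2`. As drawn, from left to right, this step is a Diels-Alder reaction of a 2-pyrone with an alkyne.

Two bonds form, C9-C5 and C1-C7. In the drawn product C2-C4 is a double bond, C5 and C7 share a double bond, and the ring carbonyl and ring oxygen now bridge C9 and C1.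

The forecaster reasoned that both bonds would close in a single passage over one transition state. It argued that neither partial bond alone would give a stable species. The forecaster reasoned that the acetyl group on C7 would make the remote carbon C5 the electrophilic site. It argued that forming C9-C5 would leave partial negative charge on C7 beside the ketone, and that C1 would carry partial positive charge beside the ring oxygen. The forecaster expected C9-C5 to change before C1-C7. The forecaster judged that the pyrone would have some stabilisation to give up and that the alkyne would be a moderately activated partner. It thought that these two things would set the barrier. The forecaster pictured both bonds partly formed at the transition state, so it judged that point to be central.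

Now to the calculation. Unless something else is named, an energy here is an electronic energy at B3LYP-D3(BJ)/def2-SVP in the gas phase, and a barrier is counted from the complex of the two partners. The bond orders are of Wiberg's kind, in the IAO basis and the charges are IAO charges.

Look at C9-C5 and C1-C7 on the way up. At 26% of the stretch of the path in which the bonds change the electronic energy at B3LYP-D3(BJ)/def2-SVP in the gas phase is 19.3 kcal/mol above the complex of the two partners, with C9-C5 at 2.30 Å (bond order 0.21), C1-C7 at 2.45 Å (0.14).

Where does the transition state lie? The transition state comes at 41% of the stretch of the path in which the bonds change. The blind forecast that the transition state would be central does not hold: the two forming bonds have made 34% of their change in bond order at the transition state, on average: by that measure (under 40% early, over 60% late) it is early; where it lies on the way, in per cent of the stretch, is another measure.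

How high is this point? The calculation gives a 25.0 kcal/mol barrier in electronic energy above the complex of the two partners at ωB97M-V/def2-TZVP//B3LYP-D3(BJ)/def2-SVP in the gas phase. Beside it stands a 21.9 kcal/mol barrier in electronic energy above the complex of the two partners at B3LYP-D3(BJ)/def2-SVP in the gas phase. The blind forecast of 22.0 kcal/mol for the barrier in electronic energy above the complex of the two partners at B3LYP-D3(BJ)/def2-SVP in the gas phase lies 0.1 kcal/mol over the calculated value and counts as a hit.

Do C9-C5 and C1-C7 change together or one after the other? C9-C5 reaches half of its change at 48% of the stretch of the path in which the bonds change, and C1-C7 reaches half of its change at 56% of that stretch. The blind forecast that C9-C5 would change before C1-C7 along the path has the numbers leaning in its favour: they put C9-C5 ahead, though not by enough on every measure for a firm call.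

Now the same two bonds, C9-C5 and C1-C7, once more. At 75% of the stretch of the path in which the bonds change the electronic energy at B3LYP-D3(BJ)/def2-SVP in the gas phase is 0.9 kcal/mol above the complex of the two partners, with C9-C5 at 1.74 Å (bond order 0.84), C1-C7 at 1.90 Å (0.72). At 75% of that stretch the path is not yet at its end: the energy there lies 37.3 kcal/mol above the minimum at the product end of the path. The step has a reaction energy in electronic energy between the minima at the two ends of the path at B3LYP-D3(BJ)/def2-SVP in the gas phase that comes to -36.4 kcal/mol.

How many stages does the path have? The blind forecast that the path would run in one stage holds: the path has a single stage.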